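What can be read off the drawing before any number is known? In `C[C@:4](N)([OH:1])[CH2:3][CH:6]=O` the carbon C4 carries four different things: a methyl group, an amino group, the hydroxyl oxygen O1 and the methylene carbon C3. C3 in turn carries the aldehyde carbon C6. The products are `C[C:4](N)=[CH2:3]` and `O=[CH:6][OH:1]`. The hydroxyl oxygen must change partners. C6-O1 forms, C4-O1 breaks, C3-C6 breaks, and C4-C3 rises to a double bond. The four reacting atoms O1, C4, C3 and C6 close a ring of four at the transition state.

What would one expect from this alone? The forecaster reasoned that the hydroxyl oxygen should attack the aldehyde carbon, so that the new carbon-oxygen bond would be built while the old one was still largely intact. It reasoned that the two cleavages would come only behind that, with the amino group expected to ease the release of oxygen from C4 by lone-pair donation. The forecaster pictured a single transition state but a path that would run in two stages. It expected the transition state to lie past the midpoint. The forecaster argued that the four-membered arrangement and the loss of two sigma bonds would be only partly compensated by the amino group, so the barrier should be high.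

Each of these claims needs a number. Two conventions have to be fixed beforehand. On the energies, barriers are counted from the minimum at the reactant end of the path; unless something else is named they are given in electronic energy, in the gas phase, at B3LYP-D3(BJ)/def2-SVP. On the bonds, by bond order is meant the Wiberg bond order in the IAO basis.

Where do the three bonds of the ring stand on the way up? The thing to look at is the oxygen, held between its old carbon and its new one: 26% into the stretch of the path in which the bonds change, the electronic energy at B3LYP-D3(BJ)/def2-SVP in the gas phase stands at 31.3 kcal/mol above the minimum at the reactant end of the path; C6-O1 is 1.94 Å long (bond order 0.27), C3-C6 is 1.55 Å long (0.92), C4-O1 is 1.86 Å long (0.56).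

Where does the top of the path lie? According to the calculation, the transition state comes at 44% of the stretch of the path in which the bonds change. On that position, the blind forecast that the transition state would be late does not hold: judged by how far the bond changes have come, the transition state is central.

How high is the top? The calculation gives a 40.4 kcal/mol barrier in electronic energy above the minimum at the reactant end of the path at B3LYP-D3(BJ)/def2-SVP in the gas phase. A single-point check on the same geometry gives a 43.8 kcal/mol barrier in electronic energy above the minimum at the reactant end of the path at ωB97M-V/def2-TZVP//B3LYP-D3(BJ)/def2-SVP in the gas phase. On the height, the blind forecast of 44.0 kcal/mol for the barrier in electronic energy above the minimum at the reactant end of the path at B3LYP-D3(BJ)/def2-SVP in the gas phase came out 3.6 kcal/mol too high.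

What is left to happen beyond the top? The carbon-carbon bond to the aldehyde carbon is the one to watch on the descent: 75% into the stretch of the path in which the bonds change, the electronic energy at B3LYP-D3(BJ)/def2-SVP in the gas phase stands at 27.7 kcal/mol above the minimum at the reactant end of the path; C6-O1 is 1.43 Å long (bond order 0.88), C3-C6 is 1.94 Å long (0.41), C4-O1 is 2.48 Å long (0.02).

Do the bonds change one after the other? For the new bond and the carbon-carbon bond the calculation gives an order: along the path C6-O1 changes before C3-C6. For the old carbon-oxygen bond likewise, along the path C3-C6 lags behind C4-O1. On the two bonds to oxygen, the blind forecast that C6-O1 would change before C4-O1 along the path has the numbers leaning against it: the bond orders put C4-O1 ahead, though not by enough on every measure for a firm call. As to the form of the path as a whole, the forecast that the path would run in two stages does not hold: the path has a single stage.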